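How high is the barrier? Before you answer, turn to the drawings and follow the labels. Here is case A, `[C:2]([c:1]1cccc[cH:5]1)(=[O:7])[N:4]1[C@@H:3]2CNN(C(=O)[C@H](CC(C)C)NC(c3ccc(cc3)C(C)(C)C)=O)[C@@H]2C(=O)[CH2:6]1`, and here is case B, `CN([CH2:10][C:12](=[O:11])[N:8]1[CH2:9]c2sc(c(c2C[CH2:13]1)C#N)NC(=O)c1cccc2ccccc12)C`. In each the step is a turn around the bond from carbon to nitrogen in a tertiary amide. Look at what the two share: in each, a carbonyl carbon holds its oxygen and one outside group, and the nitrogen sits in a ring, with both of its carbon neighbours in that ring. Now look at what sets them apart. In case A, N4 belongs to a five-membered ring fused to a second five-membered ring; C3 is a junction carbon, C6 is a methylene beside a ketone, and C2 carries a phenyl ring through C1. In case B, N8 belongs to a six-membered ring fused to a five-membered sulfur ring, and C12 carries, through the methylene C10, a dimethylamino group. Behind both energies and geometries stands OrbMol v2 (a neural network potential). Take case A first, and keep your eye on the two ring carbons. C3 and C6 of case A trade places: C3 is on the side of O7 at the start, C6 at the end. At the saddle point both groups on N4 of case A lean toward O7, one on each face of the carbonyl plane. The dihedral angle O7-C2-N4-C6 of case A reads 61° in the transition structure, against about 155° at the start and about -5° at the end. At the start the dihedral angle O7-C2-N4-C3 of case A is about 5°, at the transition state -60°, at the end about 170°. What happens along the bond itself? C2-N4 of case A goes from 1.37 Å at the start to 1.45 Å at the transition state and to 1.37 Å at the end. How far does the nitrogen fold? At the saddle point the angle sum at N4 of case A comes to about 330°; it is 354° at the start and 360° at the end. The potential aims to copy ωB97M-V/def2-TZVPD. What about the carbonyl? At the start C2-O7 of case A is 1.22 Å, at the transition state 1.21 Å, at the end 1.22 Å. What else moves? The group joined through C2-C1 of case A turns as well. At the start the tilt about C2-C1, counted from flat, of case A is about 45°, at the saddle point about 5°, at the end about 50°. The scale is gas-phase electronic energy, from the first minimum. On this path you climb a 10.6 kcal/mol barrier for case A. A single starting conformer stands behind each barrier. The second minimum of case A sits 1.3 kcal/mol above the first. From there you meet a return barrier of case A of 9.3 kcal/mol. Now go to the other drawing, where C9 joins the sulfur ring directly and C13 reaches it through a further methylene. The side of O11 of case B is held by C9 at the start and by C13 at the end. C12-N8 of case B is 1.36 Å at the start, 1.45 Å in the transition structure and 1.37 Å at the end. The group joined through C10-C12 of case B turns as well. The climb here is a barrier of 15.9 kcal/mol for case B. The end of case B lies 5.1 kcal/mol above the start. One way over the top was computed in each molecule, and more may exist. Now set the two climbs side by side. Case A passes over a barrier 5.3 kcal/mol lower than that of case B. Hold that figure against the drawings once again, ring by ring and group by group. The molecules differ in more than the groups beside the axis.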